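`[F:3][C:8][F:9].CC(C)(c1cccc(F)c1)[C:5]#[CH:7]>>CC(C)(c1cccc(F)c1)[C:5]1=[CH:7][C:8]1([F:3])[F:9]`

`[F:3][C:8][F:9].CC(=O)OCC(C)(C)[C:5]#[CH:7]>>CC(=O)OCC(C)(C)[C:5]1=[CH:7][C:8]1([F:3])[F:9]`

Each of the two reactions drawn here, read from left to right, is an addition of a singlet carbene to an alkyne (a cyclopropene forms).

The single change between the two structures is one group on the alkyne's side chain: the 3-fluorophenyl member has a benzene ring there, with a fluorine meta to the point of attachment, and the acetoxymethyl member has a methylene carrying an acetate ester through its oxygen. The carbene partner is the same in both members: its carbon, C8, carries the two fluorines F3 and F9 and nothing else. Each alkyne is terminal, with C7 as the end carbon, still holding its hydrogen, and C5 as the inner carbon. C5 is bonded to a quaternary carbon with two methyl groups, and the changed group is the fourth substituent on that quaternary carbon. That places the changed group on neither atom that takes up a new bond, and the quaternary carbon lies between it and C5. In both members two bonds form, C8-C7 and C8-C5, and no bond is drawn as breaking. The triple bond C7-C5 is drawn as a double bond on the product side. Each product is a cyclopropene, with a three-membered ring. Its ring atoms are C5, C7 and C8, with F3 and F9 both on C8, the hydrogen on C7 and the side chain on C5.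

The barriers are given at B3LYP-D3(BJ)/def2-SVP, in the gas phase, all of them; one set of geometries, from B3LYP-D3(BJ)/def2-SVP, serves both kinds of energy, and the harmonic frequencies come from there too; which barrier is the lower is said only for gaps over 1.0 kcal/mol; both members' barriers are counted from the separated molecules; the free energies are for 298.15 K, each molecule taken as an ideal gas at 1 atm; from two separated molecules a barrier in free energy also counts the free motion that is lost when the two move as one at the saddle point, which the electronic energy leaves out.

In electronic energy the barrier is 5.7 kcal/mol for the 3-fluorophenyl member and 4.7 kcal/mol for the acetoxymethyl member, a gap of 1.0 kcal/mol: too close to call.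

In free energy one finds a barrier of 17.5 kcal/mol for the 3-fluorophenyl member and of 16.2 kcal/mol for the acetoxymethyl member; the gap is 1.3 kcal/mol, and the lower barrier is the acetoxymethyl member's.

The 3-fluorophenyl member's barrier moves by +11.8 kcal/mol from electronic energy to free energy, the acetoxymethyl member's by +11.5 kcal/mol; the gap, the acetoxymethyl member's barrier less the 3-fluorophenyl member's, goes from -1.0 kcal/mol to -1.3 kcal/mol: a move of 0.3 kcal/mol.

Over 79 counted pairs, made of 36 reactions of this class, the sizes of the moves have these medians: 11.8 kcal/mol for a barrier, 0.2 kcal/mol for a gap; for eight of ten gaps the move is 0.5 kcal/mol or less; among the 33 pairs with a called gap in electronic energy the order is the same in free energy for 30, the other way round for none and too close to call for 3; the count takes in this pair too.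

With a further pair of the class in view, carry the gap over from electronic energy to free energy unchanged and allow 0.5 kcal/mol, which covers eight cases of ten; a barrier by itself moves by 11.8 kcal/mol in the median, at least twice as far as a gap (0.2 kcal/mol); what is counted is what the change of the kind of energy does to a pair's gap, not the error of the harmonic treatment.

For this pair the gap's move is 0.3 kcal/mol: within the 0.5 kcal/mol that covers eight cases of ten; too close to call in electronic energy, the pair's order is called in free energy: the acetoxymethyl member has the lower barrier.

How often such an estimate holds was counted on some computed cases of the class; for further cases it may hold less often.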